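In the alcohol `FC(F)[CH2:6][OH:9]`, the carbon C6 bears the hydroxyl oxygen O9 and the hydrogen H6, and it is bonded to a difluoromethyl group. In the aldehyde `COC[CH:1]=[O:2]`, the carbonyl carbon C1 is double-bonded to O2 and bonded to a methoxymethyl group. The step as drawn is `FC(F)[CH2:6][OH:9].COC[CH:1]=[O:2]>>FC(F)[CH:6]=[O:9].COC[CH2:1][OH:2]`. The step drawn here, read from left to right, is an uncatalysed transfer of two hydrogens from an alcohol to a carbonyl group. Two bonds form, H6-C1 and H9-O2, and two break, H6-C6 and O9-H9. C6-O9 rises to a double bond, and C1-O2 drops to a single bond.

The forecaster pictured both hydrogens moving in one concerted event. The forecaster reasoned that the difluoromethyl group would destabilise a carbonyl next to it. The methoxymethyl group was expected to withdraw much more mildly. The step should then end uphill, at the less stable carbonyl. The forecaster judged a neutral shuttle of hydride and proton to be intrinsically demanding. It reasoned that the difluoromethyl group would raise the cost further by making C6 a poorer hydride source, and that C1 would be only a moderately good acceptor.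

Unless something else is named, an energy here is an electronic energy at ωB97M-V/def2-TZVP on geometries from B3LYP-D3(BJ)/def2-SVP in the gas phase and a barrier is counted from the separated molecules. The calculation finds a barrier of 31.8 kcal/mol above the separated molecules, in electronic energy at ωB97M-V/def2-TZVP//B3LYP-D3(BJ)/def2-SVP in the gas phase. The blind forecast of 42.0 kcal/mol for the barrier in electronic energy above the separated molecules at ωB97M-V/def2-TZVP//B3LYP-D3(BJ)/def2-SVP in the gas phase was 10.2 kcal/mol too high.

Zero-point energy is the vibrational energy that a molecule keeps even in its lowest vibrational state. Including that term gives a barrier of 29.1 kcal/mol above the separated molecules, in electronic energy with zero-point energy at ωB97M-V/def2-TZVP//B3LYP-D3(BJ)/def2-SVP in the gas phase. Enthalpy comes next, with a barrier of 28.5 kcal/mol above the separated molecules, in enthalpy at ωB97M-V/def2-TZVP//B3LYP-D3(BJ)/def2-SVP in the gas phase. The step to free energy brings a barrier of 41.3 kcal/mol above the separated molecules, in free energy (harmonic, 1 atm) at ωB97M-V/def2-TZVP//B3LYP-D3(BJ)/def2-SVP in the gas phase. The treatment of the low modes then gives a barrier of 42.3 kcal/mol above the separated molecules, in free energy (low modes after Grimme, 1 atm) at ωB97M-V/def2-TZVP//B3LYP-D3(BJ)/def2-SVP in the gas phase. A change of standard state leads to a barrier of 39.4 kcal/mol above the separated molecules, in free energy (harmonic, 1 M) at ωB97M-V/def2-TZVP//B3LYP-D3(BJ)/def2-SVP in the gas phase. With both changes in place, the saddle point stands at a barrier of 40.4 kcal/mol above the separated molecules, in free energy (low modes after Grimme, 1 M) at ωB97M-V/def2-TZVP//B3LYP-D3(BJ)/def2-SVP in the gas phase.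

The same geometries can also be carried to other levels. The barrier in electronic energy above the separated molecules in the gas phase, always with the saddle point and the minima on both sides as optimised at B3LYP-D3(BJ)/def2-SVP, comes to 22.0 kcal/mol at B3LYP-D3(BJ)/def2-SVP, 30.0 kcal/mol at B3LYP/6-31G(d), 28.3 kcal/mol at B3LYP-D3(BJ)/def2-TZVP, 25.5 kcal/mol at ωB97X-D/def2-SVP and 31.8 kcal/mol at ωB97M-V/def2-TZVP. Level by level, set against B3LYP-D3(BJ)/def2-SVP, B3LYP/6-31G(d)//B3LYP-D3(BJ)/def2-SVP raises the barrier, counted from the separated molecules, by 8.0 kcal/mol; both barriers are in electronic energy in the gas phase. Next, set against B3LYP-D3(BJ)/def2-SVP, B3LYP-D3(BJ)/def2-TZVP//B3LYP-D3(BJ)/def2-SVP raises the barrier, counted from the separated molecules, by 6.3 kcal/mol; both barriers are in electronic energy in the gas phase. Then, set against B3LYP-D3(BJ)/def2-SVP, ωB97X-D/def2-SVP//B3LYP-D3(BJ)/def2-SVP raises the barrier, counted from the separated molecules, by 3.5 kcal/mol; both barriers are in electronic energy in the gas phase.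

Solvent models enter last. For the first solvent, at B3LYP-D3(BJ)/def2-SVP, in electronic energy, a conductor-like polarizable continuum model of acetonitrile in place of the gas phase raises the barrier, counted from the separated molecules, by 2.8 kcal/mol. A second model of that solvent comes next: at B3LYP-D3(BJ)/def2-SVP, in electronic energy, the SMD (solvation model based on density) continuum model of acetonitrile in place of the gas phase raises the barrier, counted from the separated molecules, by 1.8 kcal/mol. The other solvent enters the same way: at B3LYP-D3(BJ)/def2-SVP, in electronic energy, a conductor-like polarizable continuum model of toluene in place of the gas phase raises the barrier, counted from the separated molecules, by 1.6 kcal/mol. Its second model completes the series: at B3LYP-D3(BJ)/def2-SVP, in electronic energy, the SMD (solvation model based on density) continuum model of toluene in place of the gas phase moves the barrier, counted from the separated molecules, by 0.9 kcal/mol: the two values count as about the same.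

The step leads to the aldehyde on the difluoromethyl side and the alcohol on the methoxymethyl side. It has a reaction energy that comes to 4.0 kcal/mol between the separate, relaxed molecules of the two sides, in electronic energy at ωB97M-V/def2-TZVP//B3LYP-D3(BJ)/def2-SVP in the gas phase. The blind forecast of 4.0 kcal/mol for the reaction energy in electronic energy between the separate, relaxed molecules of the two sides at ωB97M-V/def2-TZVP//B3LYP-D3(BJ)/def2-SVP in the gas phase was exactly right, which counts as a hit. The path has a reaction energy that comes to 4.5 kcal/mol between the minima at the two ends of the path, in electronic energy at ωB97M-V/def2-TZVP//B3LYP-D3(BJ)/def2-SVP in the gas phase. It also has a reaction energy that comes to 3.9 kcal/mol between the minima at the two ends of the path, in electronic energy at B3LYP-D3(BJ)/def2-SVP in the gas phase.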